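`O=c1o[cH:5][cH:6][cH:3][cH:7]1.C[C:9](C)=[CH:4]C#N`

Which bonds have to be made and broken at C7, C4, C5 and C9 in this reaction: `O=c1o[cH:5][cH:6][cH:3][cH:7]1.C[C:9](C)=[CH:4]C#N>>C[C:9]1(C)[C@H:5]2OC(=O)[C@H:7]([CH:3]=[CH:6]2)[C@@H:4]1C#N`?

As drawn, from left to right, this step is a Diels-Alder reaction of a 2-pyrone with an alkene.

Two bonds are new on the product side, C7-C4 and C5-C9. No pair of atoms bonded on the left is parted on the right. The left side holds two molecules. The pyrone is a six-membered ring of five carbons and one oxygen; its carbonyl carbon stands between the ring oxygen and C7, and C5 is the carbon on the other side of that oxygen. The alkene has a double bond between C9, which carries two methyl groups, and C4, which carries one hydrogen and the cyano group. Written with localised double bonds, the pyrone has them at C6-C5 and C7-C3, and each of these drops to a single bond, while C3-C6 rises to a double bond. C4-C9 drops to a single bond as well. The right side holds one bridged molecule: a six-membered carbon ring through C5, C6, C3, C7, C4 and C9, with the oxygen and the carbonyl carbon spanning C5 and C7 as a two-atom ester bridge. The new C5-C9 joins an oxygen-bearing carbon to the carbon with the two methyl groups, and the new C7-C4 joins the carbon beside the carbonyl group to the carbon with the cyano group.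

The two levels differ in how the energy is computed, not in the structures: the geometries are those of B3LYP-D3(BJ)/def2-SVP; reaction energies are differences between the separate, relaxed molecules of the two sides; the energies are electronic, in the gas phase. The reaction energy of this step is -17.3 kcal/mol at B3LYP-D3(BJ)/def2-SVP, -23.9 kcal/mol at ωB97M-V/def2-TZVP; that is a shift of -6.6 kcal/mol. In this class, with 317 steps counted, the median shift is -5.2 kcal/mol and eight of ten fall between -6.4 kcal/mol and -4.2 kcal/mol; this step is among those counted and lies under that span. Given a further step of the class, take 5.2 kcal/mol off its reaction energy at B3LYP-D3(BJ)/def2-SVP to estimate the one at ωB97M-V/def2-TZVP, allowing 1.2 kcal/mol (how far that span reaches from its median); what the margin covers is the shift's spread among the counted steps, not the error of either level. This step by the rule: -17.3 kcal/mol less 5.2 kcal/mol comes to -22.5 kcal/mol; the calculation at ωB97M-V/def2-TZVP has -23.9 kcal/mol, 1.4 kcal/mol away, outside the margin.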